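What exactly changes between the two sides of this step, and which atoms carry the change?

Start from the drawing, `C[C:6](=[O:8])[C:1](c1ccccn1)=[C:4]=[O:9].C[C:7]#[CH:10]>>C[c:6]1[o:8][c:7](C)[cH:10][c:4](=[O:9])[c:1]1-c1ccccn1`: on the left, C1 carries a pyridine ring, joined through the ring carbon next to its nitrogen, and an acetyl group, whose carbonyl carbon is C6 and whose oxygen is O8. A methyl group sits on C6. C1 is also double-bonded to C4, the central carbon of the ketene, and C4 carries O9. The partner on the left is propyne: C7 bears a methyl group, C10 bears a hydrogen, and a triple bond joins the two.

The step drawn here, read from left to right, is a [4+2] cycloaddition of an alpha-oxoketene with an alkyne to a 4H-pyran-4-one.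

The right side is one molecule, a pyranone with a six-membered ring made of C6, O8, C7, C10, C4 and C1, with the oxygen O8 as its one ring heteroatom. Two bonds are new on the product side. O8-C7 forms between the acetyl oxygen and the alkyne carbon with the methyl group. C4-C10 forms between the ketene carbon and the alkyne carbon with the hydrogen. No bond is gone as drawn; the other changes are changes of bond order. O8-C6 drops to a single bond, C1-C4 drops to a single bond, and C6-C1 rises to a double bond. C7-C10, triple on the left, is drawn double on the right.

Reaction energies are differences between the separate, relaxed molecules of the two sides; all energies are electronic energies in the gas phase; one set of geometries, optimised at B3LYP-D3(BJ)/def2-SVP, serves both levels.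

At B3LYP-D3(BJ)/def2-SVP this step's reaction energy is -62.1 kcal/mol; at ωB97M-V/def2-TZVP it is -56.5 kcal/mol: a shift of +5.6 kcal/mol.

Over 277 counted steps of this class, the same change of level shifts the reaction energy by +6.0 kcal/mol in the median, by +4.5 kcal/mol to +7.2 kcal/mol in eight of ten; this step is among those counted and lies inside that span.

On a further step of the class, its reaction energy at B3LYP-D3(BJ)/def2-SVP plus 6.0 kcal/mol stands for the one at ωB97M-V/def2-TZVP, give or take 1.5 kcal/mol (how far that span reaches from its median); what the margin covers is the shift's spread among the counted steps, not the error of either level.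

On this step: -62.1 kcal/mol plus 6.0 kcal/mol gives -56.1 kcal/mol, where ωB97M-V/def2-TZVP gives -56.5 kcal/mol; the two values lie 0.4 kcal/mol apart, inside the margin.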